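Which groups sit on the reacting atoms of `C/[CH:3]=[CH:7]/Br.N#Cc1ccc([C:6](=[O:1])[O:10][OH:5])cc1>>C[C@H:3]1[C@H:7](Br)[O:5]1.N#Cc1ccc([C:6]([OH:1])=[O:10])cc1`? C3 carries a methyl group and one hydrogen, C7 carries a bromine and one hydrogen, and a double bond joins the two carbons. In the other molecule C6 bears O1 as a doubly bonded oxygen and a chain that runs on through O10 and O5 to H5; C6 is attached to a benzene ring that has a cyano group para to it.

The step drawn here, read from left to right, is an epoxidation of an alkene by a peracid (the Prilezhaev reaction).

What are the molecules on each side? On the left stand the bromoalkene `C/C=C/Br` and the peracid `N#Cc1ccc(C(=O)OO)cc1`. On the right stand the epoxide `C[C@@H]1O[C@H]1Br` and the carboxylic acid `N#Cc1ccc(C(=O)O)cc1`.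

Which bonds are new on the product side? Three bonds form. C3-O5 and C7-O5 are new and give the epoxide its three-membered ring, and H5-O1 is the new bond of the acid's hydroxyl group.

Which bonds are gone? Two bonds break, O5-O10 and O5-H5. O5 passes from O10 to the two alkene carbons, and H5 passes from O5 to O1.

What becomes of the bonds between atoms that stay joined? C3-C7 drops to a single bond. C6-O1 also drops to a single bond, and O10-C6 rises to a double bond: the former peroxide oxygen O10 is the carbonyl oxygen of the acid.

What does each ring carbon of the epoxide bear? C3 bears O5 and the methyl group, and C7 bears O5 and the bromine.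

Reaction energies are differences between the separate, relaxed molecules of the two sides; the two levels differ in how the energy is computed, not in the structures: the geometries are those of B3LYP-D3(BJ)/def2-SVP; the comparison is of electronic energies in the gas phase.

This step's reaction energy reads -51.0 kcal/mol at B3LYP-D3(BJ)/def2-SVP and -52.7 kcal/mol at ωB97M-V/def2-TZVP; the shift is -1.7 kcal/mol.

In this class, with 503 steps counted, the shift has a median of -2.0 kcal/mol, eight of ten from -2.8 kcal/mol to -1.4 kcal/mol; this step is among those counted and lies inside that span.

With a further step of this class in hand, the estimate of the reaction energy at ωB97M-V/def2-TZVP is the value at B3LYP-D3(BJ)/def2-SVP less 2.0 kcal/mol, give or take 0.8 kcal/mol, as far as that span reaches from the median; the margin is on the shift between the two levels alone, not on how accurate either level is.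

For this step the rule yields -51.0 kcal/mol less 2.0 kcal/mol, that is -53.0 kcal/mol; at ωB97M-V/def2-TZVP the calculation gives -52.7 kcal/mol, 0.3 kcal/mol away, inside the margin.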